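Let's start with what is on the board. In `[CH2:3]=[C:9]=O` the terminal carbon C3 is a methylene end with two hydrogens, and it is doubly bonded to C9, which carries the oxygen. In `[O:4]=[C:2]=CC(F)(F)F` the central carbon C2 bears O4, and its other neighbour is a carbon with one hydrogen and the trifluoromethyl group. That group therefore sits one carbon away from C2. C3-C2 forms and C9-O4 forms, and the new ring holds four atoms: C9, C3, C2 and O4. C3-C9 and C2-O4 each drop to a single bond, while the carbon bearing the trifluoromethyl group stays doubly bonded to C2.

The step drawn here, read from left to right, is a [2+2] cycloaddition of two ketenes to a 4-alkylidene beta-lactone (the diketene type).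

The forecaster pictured a nearly zwitterionic path, with the C3-C2 bond forming first and the ring then closing at C9-O4. It reasoned that the trifluoromethyl group should make C2 more electrophilic and should stabilize the charge building on O4. It also expected the first bond formation to limit the rate and the two partners to be well matched. For the overall reaction, the forecaster reasoned that two ketenes were high-energy species and that converting them should release energy. It thought the exocyclic double bond carrying the trifluoromethyl group should temper that gain.

To put a figure on the climb, we fix our terms: the level is ωB97M-V/def2-TZVP//B3LYP-D3(BJ)/def2-SVP in the gas phase and the energies are given in electronic energy, unless something else is named; a barrier is counted from the separated molecules. For the saddle point between the two sides, the calculation finds an 18.2 kcal/mol barrier in electronic energy above the separated molecules at ωB97M-V/def2-TZVP//B3LYP-D3(BJ)/def2-SVP in the gas phase. On this height, the blind forecast of 17.0 kcal/mol for the barrier in electronic energy above the separated molecules at ωB97M-V/def2-TZVP//B3LYP-D3(BJ)/def2-SVP in the gas phase was 1.2 kcal/mol too low, which counts as a hit.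

Now we stay at the same saddle point and walk through the other kinds of energy, starting from this bare number. Zero-point energy is the vibrational energy that a molecule retains even at absolute zero. With that term included, we stand at a 20.5 kcal/mol barrier in electronic energy with zero-point energy above the separated molecules at ωB97M-V/def2-TZVP//B3LYP-D3(BJ)/def2-SVP in the gas phase. Next on the board is a 19.5 kcal/mol barrier in enthalpy above the separated molecules at ωB97M-V/def2-TZVP//B3LYP-D3(BJ)/def2-SVP in the gas phase. The free energy deserves a line of its own: going from electronic energy to free energy (harmonic, 1 atm) at B3LYP-D3(BJ)/def2-SVP in the gas phase raises the barrier, counted from the separated molecules, by 13.2 kcal/mol, and the calculation arrives at a 31.4 kcal/mol barrier in free energy (harmonic, 1 atm) above the separated molecules at ωB97M-V/def2-TZVP//B3LYP-D3(BJ)/def2-SVP in the gas phase. Treating the low modes after Grimme, we write up a 32.1 kcal/mol barrier in free energy (low modes after Grimme, 1 atm) above the separated molecules at ωB97M-V/def2-TZVP//B3LYP-D3(BJ)/def2-SVP in the gas phase. For the standard state we turn to the remaining pair, a 29.5 kcal/mol barrier in free energy (harmonic, 1 M) above the separated molecules at ωB97M-V/def2-TZVP//B3LYP-D3(BJ)/def2-SVP in the gas phase and a 30.2 kcal/mol barrier in free energy (low modes after Grimme, 1 M) above the separated molecules at ωB97M-V/def2-TZVP//B3LYP-D3(BJ)/def2-SVP in the gas phase.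

What remains is the energy between the two sides, where the calculation has a reaction energy in electronic energy between the separate, relaxed molecules of the two sides at ωB97M-V/def2-TZVP//B3LYP-D3(BJ)/def2-SVP in the gas phase that comes to -25.8 kcal/mol. The blind forecast of -26.0 kcal/mol for the reaction energy in electronic energy between the separate, relaxed molecules of the two sides at ωB97M-V/def2-TZVP//B3LYP-D3(BJ)/def2-SVP in the gas phase was 0.2 kcal/mol too low, which counts as a hit.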